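`C=[C:1]([C:9](=O)O)/[C:7](N)=[CH:6]/O`

Four carbon atoms carry the whole change, and at the saddle point they stand in a ring of four atoms: C9, C1, C7 and C6. In the reactant `C=[C:1]([C:9](=O)O)/[C:7](N)=[CH:6]/O` the carboxyl carbon C9 sits on C1, C1 is joined to C7, and C7 is joined to C6, the carbon that bears the hydroxyl group.

What has to happen to reach `C=[C:1]=[C:7](N)[C@@H:6](O)[C:9](=O)O`? The carboxyl group moves from one end of this chain of carbons to the other. C9-C1 breaks and C9-C6 forms. As drawn, C7-C1 rises to a double bond and C7-C6 drops to a single bond. C1 keeps its double bond to the terminal methylene carbon, and C6 ends with four different neighbours.

Where do the geometries come from? The saddle point and the minima on both sides of it were optimised at B3LYP-D3(BJ)/def2-SVP, and each of the other levels is a single point on those structures. For every energy that comes next, the level is B3LYP-D3(BJ)/def2-SVP in the gas phase and the energies are given in electronic energy, unless something else is named; a barrier is counted from the minimum at the reactant end of the path.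

How high is the barrier at the geometry's own level, and what do the two other levels give for it? For the migration of the carboxyl group, with the saddle point and the minima on both sides kept as optimised at B3LYP-D3(BJ)/def2-SVP, the barrier in electronic energy above the minimum at the reactant end of the path in the gas phase comes to 61.8 kcal/mol at B3LYP-D3(BJ)/def2-SVP, 61.7 kcal/mol at B3LYP/def2-SVP and 61.9 kcal/mol at M06-2X/def2-TZVP.

How does the product end of the path lie against the reactant end? At the level of the optimisation the calculation finds a 16.5 kcal/mol reaction energy in electronic energy between the minima at the two ends of the path at B3LYP-D3(BJ)/def2-SVP in the gas phase. The same functional taken with its dispersion term left out yields a 16.0 kcal/mol reaction energy in electronic energy between the minima at the two ends of the path at B3LYP/def2-SVP//B3LYP-D3(BJ)/def2-SVP in the gas phase. The third level returns a 13.5 kcal/mol reaction energy in electronic energy between the minima at the two ends of the path at M06-2X/def2-TZVP//B3LYP-D3(BJ)/def2-SVP in the gas phase.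

What remains is the size of each shift in the barrier against the geometry's own level. For the first of the single points, going from B3LYP-D3(BJ)/def2-SVP to B3LYP/def2-SVP//B3LYP-D3(BJ)/def2-SVP, in electronic energy in the gas phase, moves the barrier, counted from the minimum at the reactant end of the path, by 0.0 kcal/mol, which counts as about the same. For the second, going from B3LYP-D3(BJ)/def2-SVP to M06-2X/def2-TZVP//B3LYP-D3(BJ)/def2-SVP, in electronic energy in the gas phase, moves the barrier, counted from the minimum at the reactant end of the path, by 0.1 kcal/mol, which counts as about the same.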